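How high is the barrier of this step, and how far off was the forecast made from the structures alone?

Let us begin with what the forecaster had. It could see the structures and the bonds that change, and it could see no number of the calculation. Here is the step as it saw it: `[n:1]1cncc2c1[nH]c(n2)SCc1cc2cccc(OC)c2oc1=O.[Cl:5][CH2:7]C(=O)NC>>c1c2c(c(cc1)OC)oc(=O)c(c2)CSc1[nH]c2[n+:1](cncc2n1)[CH2:7]C(=O)NC.[Cl-:5]`. The change drawn is an SN2 attack on an alkyl halide by a pyridine-type ring nitrogen.

In the substrate, N1 belongs to a six-membered ring that holds two nitrogens and is fused to a five-membered ring with two further nitrogens. In the chloroacetamide, C7 is a methylene carbon bonded to Cl5 and to the amide carbonyl carbon. N1-C7 forms and C7-Cl5 breaks. In the product, N1 carries a positive charge and Cl5 is chloride.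

The forecaster reasoned that two neutral partners must separate charge here. That should make the barrier high, and it should push the transition state fairly late. The forecaster judged N1 a weaker nucleophile than pyridine because of the second ring nitrogen. It assumed that the neighbouring imidazole ring and the sulfur substituent would return some density. The forecaster thought that the amide carbonyl would stabilise the carbon under attack and lower the barrier well below that of a simple alkyl chloride. It also expected the carbonyl to make the transition state somewhat less late. From all this the forecaster guessed a value for the barrier and a length for each changing bond at the saddle point.

Now to the calculation. A neural network potential named OrbMol v2 produced both energies and geometries. Barriers start from the partners' complex, as gas-phase electronic energy, unless said otherwise. For the step drawn above, the calculation arrives at a 35.7 kcal/mol barrier. The blind guess of 25.0 kcal/mol for the barrier proved 10.7 kcal/mol too low. The path was traced from a single starting conformer.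

Next comes the geometry of the saddle point. There the reacting atoms stand at an angle N1-C7-Cl5 of 173° at the transition state. Wiberg bond orders and charges come from GFN2-xTB. The two changing bonds carry an N1-C7 bond order of 0.39 at the transition state and a C7-Cl5 bond order of 0.46.

What do the lengths look like? On the nitrogen side, the saddle point has N1-C7 measuring 1.93 Å at the saddle, next to N1-C7 at 1.48 Å at the end of the path. The blind guess of 1.98 Å for N1-C7 in the transition structure proved 0.05 Å too long. On the chlorine side, the optimised structures give C7-Cl5 of length 1.79 Å at the path's start, next to C7-Cl5 at 2.35 Å in the transition structure. The forecast of 2.30 Å for C7-Cl5 lay 0.05 Å too short. The potential was trained to match ωB97M-V in def2-TZVPD.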